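Let me read the drawings and commit to what they show. One molecule is `N#C[C:7]#[N+:8][O-:9]`. The cyano group sits on C7, then comes N8, then O9. N8 carries the positive formal charge and O9 the negative one. The other molecule is a six-membered ring: `O=C1CCC[CH:5]=[C:1]1F` in the fluoro member and `C[C:1]1=[CH:5]CCCC1=O` in the methyl member. C1 and C5 share the ring double bond. The ring carbonyl sits next to C1, and C5 carries a hydrogen. The one group that varies stands on C1, a fluorine or a methyl group. That is directly on an atom that gains a bond.

Now I write the step down with labels: `N#C[C:7]#[N+:8][O-:9].O=C1CCC[CH:5]=[C:1]1F>>N#C[C:7]1=[N:8][O:9][C@H:5]2CCCC(=O)[C@@:1]12F` for the fluoro member and `N#C[C:7]#[N+:8][O-:9].C[C:1]1=[CH:5]CCCC1=O>>C[C@:1]12C(=O)CCC[C@H:5]1[O:9][N:8]=[C:7]2C#N` for the methyl member. C7-C1 forms and O9-C5 forms, so the reacting atoms close a ring of five atoms. C1-C5 drops to a single bond. C7-N8 drops to a double bond. In the product C1 carries the varied group, the carbonyl carbon, C5 and C7. So I have one question. What does the group on C1 do to the barrier?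

The forecaster expected the group on C1 to be felt directly in the transition state. It reasoned that a methyl group would take up more room at C1 than a fluorine. The forecaster argued that fluorine would keep the acceptor orbital of the alkene low for an electron-poor dipole, whereas a methyl group would push it up, but that pairing is mistaken: as a rule, an electron-poor dipole interacts mainly with the donor orbital of the alkene. The forecaster concluded that the fluoro member would have the lower barrier. It expected a gap of more than a marginal size.

What follows is electronic energy at ωB97M-V/def2-TZVP on geometries from B3LYP-D3(BJ)/def2-SVP in the gas phase wherever nothing else is named, with each barrier counted from the separated molecules. The blind forecast that the fluoro member would have the lower barrier does not hold: the barrier in electronic energy above the separated molecules at ωB97M-V/def2-TZVP//B3LYP-D3(BJ)/def2-SVP in the gas phase for the methyl member, 12.7 kcal/mol, is lower than that for the fluoro member, 14.5 kcal/mol. On the size of the gap, the blind forecast of 2.5 kcal/mol for the gap by which the fluoro member would lie below the other, both barriers taken in electronic energy above the separated molecules at ωB97M-V/def2-TZVP//B3LYP-D3(BJ)/def2-SVP in the gas phase, came out 4.3 kcal/mol too large. Set side by side, the barrier in electronic energy above the separated molecules at ωB97M-V/def2-TZVP//B3LYP-D3(BJ)/def2-SVP in the gas phase of the fluoro member lies 1.8 kcal/mol above that of the methyl member.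

I go to the transition states now. The group sits on C1. The next bond to ask about is C7-C1. C7-C1 at the transition state of the fluoro member, 2.22 Å, is shorter than that bond at the transition state of the methyl member, 2.26 Å. The other new bond is O9-C5. The optimised structures have an O9-C5 distance of 2.27 Å at the transition state of the fluoro member and an O9-C5 distance of 2.30 Å at the transition state of the methyl member.

Now how far the bonds have come. The bond orders are of Wiberg's kind, in the IAO basis, at B3LYP-D3(BJ)/def2-SVP. The two members are about the same in the share of its change in bond order that C7-C1 has made and the share of its change in bond order that O9-C5 has made, all at the transition state. The transition state is early in both members.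

Then the product side. The fluoro member ends at `N#CC1=NO[C@H]2CCCC(=O)[C@@]12F` and the methyl member at `C[C@]12C(=O)CCC[C@H]1ON=C2C#N`. The reaction energy in electronic energy between the separate, relaxed molecules of the two sides at ωB97M-V/def2-TZVP//B3LYP-D3(BJ)/def2-SVP in the gas phase for the fluoro member, -46.1 kcal/mol, is higher than that for the methyl member, -47.6 kcal/mol.

I end on the method that made the geometries: the barrier in electronic energy above the separated molecules at B3LYP-D3(BJ)/def2-SVP in the gas phase for the fluoro member, 11.4 kcal/mol, is higher than that for the methyl member, 9.4 kcal/mol.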